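Which bonds change when this aldehyde closes a ring, and how high is the barrier of that step? Start with the drawing, which has an aldehyde group at one end of the chain and an amino group at the other: `C/[C:5](C[CH:8]=O)=[CH:6]/N>>C[C:5]1([CH2:6]N)C[C:8]1=O`. In this step, as in every member of its class, a carbon-carbon bond forms, a carbon-hydrogen bond forms, a carbon-hydrogen bond breaks and a carbon-carbon double bond becomes a single bond; the members are steps that start from one molecule, all from a public data set and recomputed here. Membership goes by the changing bonds and by which of them share an atom, not by what else the molecule bears; the largest member has 9 non-hydrogen atoms.

Now take the reacting atoms one at a time. C5 is an alkene carbon; it carries a methyl group and a methylene group, and that methylene group joins it to C8. C6, its partner in the double bond, carries the amino group and one hydrogen of its own. C8 is the aldehyde carbon, with its oxygen, the same methylene group, and H8 as the aldehyde hydrogen. H8 changes partner: C8-H8 breaks and C6-H8 forms. C5-C8 forms as well, and C5-C6 drops to a single bond. The new C5-C8 bond closes a ring of three carbons, made up of C5, C8 and the methylene carbon, and the product `C[C:5]1([CH2:6]N)C[C:8]1=O` is a cyclopropanone. In it C8 is a ketone carbon that bears no hydrogen, C5 bears four carbons, and C6 bears the amino group and two hydrogens, the former H8 among them.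

B3LYP-D3(BJ)/def2-SVP, gas phase, for energies, geometries and harmonic frequencies alike; in this class one molecule passes through the saddle point, and both barriers count from the minimum at the reactant end of the path. Vibrations keep half a quantum each even at absolute zero: the zero-point energy; its change on the way to the saddle point goes into the barrier. This step has an electronic barrier of 70.4 kcal/mol; with zero-point energy it stands at 67.6 kcal/mol: a correction of -2.8 kcal/mol. Over 53 counted steps of the class: a median correction of -3.5 kcal/mol, -4.1 kcal/mol to -2.7 kcal/mol for four in five; this step's correction lies inside that range. An estimate for a further step of the class: its electronic barrier with 3.5 kcal/mol taken off, give or take 0.8 kcal/mol; at least four counted steps in five bear that out. Tried on this step: 70.4 kcal/mol with 3.5 kcal/mol taken off comes to 66.9 kcal/mol; the calculation gives 67.6 kcal/mol: 0.7 kcal/mol off, inside the margin.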